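Start with the groups you can read off the drawing, with its labelled atoms: `C/[N:5]=[C:6](\C)[CH-:9][N+:3]#[C:7]C(F)F>>C[n:5]1[c:6](C)[cH:9][n:3][c:7]1C(F)F`. The step drawn here, read from left to right, is a ring closure of a C-imidoyl nitrile ylide to an imidazole.

What sits at the reacting atoms on the left? N5 carries a methyl group, C6 carries another, and these two atoms are joined by a double bond. C7 carries a difluoromethyl group and is joined to N3 by a triple bond. Between these two pairs stands C9, which bears one hydrogen and is bonded to C6 on one side and to N3 on the other. N3 has no substituent of its own. Where are the charges? As drawn, the minus sits on C9 and the plus on N3. Now trace the backbone: N5, C6, C9, N3, C7 make an open chain of five atoms, with N5 and C7 at its two ends.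

Which bond has to form? One bond is new, C7-N5, and it joins those two ends, so a ring closes. Nothing breaks as drawn. Write the ring on the right with alternating bonds, and you can read off three changes of order. C6-N5 drops to a single bond. C9-C6 rises to a double bond. C7-N3, drawn triple on the left, drops to a double bond.

What is new on the right? A neutral five-membered ring with two nitrogens in it, where C7 is bonded to both N3 and N5 and keeps its difluoromethyl group, and N5, with its methyl group, now has two ring bonds.

The geometries come from B3LYP-D3(BJ)/def2-SVP; the barriers, electronic energies in the gas phase, count from the reactant at its lowest located minimum. The barrier of this step: 2.4 kcal/mol at B3LYP-D3(BJ)/def2-SVP; 3.1 kcal/mol at B3LYP-D3(BJ)/def2-TZVP; the move, +0.7 kcal/mol. Eight of ten of the 43 steps of its class computed alike show a move between -0.1 kcal/mol and +0.7 kcal/mol, with a median of +0.4 kcal/mol: this step lies at the upper edge of that span. Between B3LYP-D3(BJ)/def2-SVP and B3LYP-D3(BJ)/def2-TZVP the class's median move is small, +0.4 kcal/mol: on a next step of this class computed alike it is the allowance that counts: 0.5 kcal/mol around the barrier at B3LYP-D3(BJ)/def2-SVP with the median added, as in eight of ten or more of these steps. This step's own sum, 2.8 kcal/mol, misses its barrier at B3LYP-D3(BJ)/def2-TZVP by 0.3 kcal/mol: within the allowance; taken as it is, the barrier at B3LYP-D3(BJ)/def2-SVP misses that at B3LYP-D3(BJ)/def2-TZVP by 0.7 kcal/mol; this step is one of the 43 steps counted.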